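`Cl[c:6]1o[cH:4][cH:7][cH:3]1.C1CC1[CH:1]=[O:5]`

Two bonds have to be made: C4-C1 forms and C6-O5 forms. No bond breaks outright. Four further bonds change order in the same step: C4-C7 drops to a single bond, C3-C6 drops to a single bond, C1-O5 drops to a single bond, and C7-C3 rises to a double bond.

The two partners are `Clc1ccco1` and `O=CC1CC1`. The first is a furan with one chlorine on the ring, `Cl[c:6]1o[cH:4][cH:7][cH:3]1`: a five-membered ring of four carbons and one oxygen. The ring oxygen sits between C6 and C4, C3 is attached to C6, and C7 is attached to C4. Chlorine is on C6, while C4, C7 and C3 each carry a hydrogen. So the two furan carbons that take up new partners are the two flanking the ring oxygen, one with chlorine and one with hydrogen.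

The second partner is an aldehyde, `C1CC1[CH:1]=[O:5]`. Its carbon C1 carries O5, one hydrogen and a three-membered cyclopropane ring, attached directly. O5 has no other substituent.

The product is `Cl[C@]12C=C[C@H](O1)[C@@H](C1CC1)O2`, labelled `Cl[C@@:6]12O[C@@H:4]([CH:7]=[CH:3]1)[C@@H:1](C1CC1)[O:5]2`, a bicycle of seven ring atoms. C6 and C4 are its bridgeheads, and three bridges join them: the old ring oxygen alone, the pair C3 and C7, and the pair C1 and O5. The ring running through C4, C1, O5, C6, C3 and C7 has six members. Chlorine stays on C6, which now carries two oxygens, chlorine and C3. C4 keeps its hydrogen and is bonded to the old ring oxygen, C7 and C1. C1 keeps its hydrogen and the cyclopropane ring, which is intact as drawn and hangs on the bridge next to the bridgehead C4.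

A card of this reaction's class is counted over 33 reactions that we have computed ourselves, each with a path that joins its two ends; each is, as drawn, a hetero-Diels-Alder reaction of a diene with a heterodienophile; all of them are computed here along the path that takes the endo approach, and pair a furan with an aliphatic aldehyde. Energies are electronic energies at ωB97M-V/def2-TZVP//B3LYP-D3(BJ)/def2-SVP in the gas phase; a barrier counts from the separated molecules. The card's barriers have a median of 26.1 kcal/mol; eight of ten lie between 14.3 kcal/mol and 28.6 kcal/mol. Tried on its own members, each left out in turn, the median of the others misses the calculated barrier by 4.6 kcal/mol on the mean; 42% of these estimates lie within two kcal/mol. Made without this reaction, the estimate is 26.1 kcal/mol. Computed for this reaction itself, the barrier is 26.9 kcal/mol. This barrier lies inside the span in which eight of ten of the card's barriers lie. The estimate is 0.8 kcal/mol too low; this miss is smaller than the card's mean error, 4.6 kcal/mol. At the saddle point, for C4-C1 eight of ten of the card's reactions have 1.83 Å to 1.95 Å, the card estimates 1.88 Å, and the calculation gives 1.86 Å; for C6-O5 eight of ten of the card's reactions have 1.90 Å to 2.07 Å, the card estimates 1.97 Å, and the calculation gives 2.00 Å. Judged by how far the bond changes have come, the transition state is central.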